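The forecaster thought at once of four atoms exchanging partners in a cramped cycle. The reactant is `C=[C:9](C)[CH:7](N)[CH:1](C)[NH:2]O`, and the products are `C/[CH:1]=[CH:7]/N` and `C=[C:9](C)[NH:2]O`. Read off the drawings, N2-C9 forms, while C7-C9 breaks and C1-N2 breaks, and C7-C1 rises to a double bond. The reacting atoms C1, N2, C9 and C7 make a ring of four atoms at the transition state.

How high should the barrier be? The forecaster reasoned that a four-centre exchange among closed-shell molecules would suffer from poor orbital overlap and an awkward geometry, so it expected a very high barrier. It thought that some features should bring the value down somewhat. The forecaster argued that the amino group on C7 could lend its lone pair as C7-C9 weakens. It reasoned that the unsaturated C9 could take up the lone pair of N2 in the manner of an addition. The forecaster concluded that the barrier should lie toward the low side of its range.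

How stretched should the two breaking bonds be? The forecaster judged that both should be substantially stretched. It expected C1-N2 to be the longer of the two, because it thought this bond the weaker and more polar one and because the nitrogen would have to swing across to C9. For C7-C9 it guessed a smaller stretch, with C9 pictured as bridged between C7 and N2.

What should the transition state look like? The forecaster inferred from that extent of cleavage that it should lie closer to the products, and its guess was a late one.

The saddle point and the energies are the RGD1 data set's: electronic energies at B3LYP-D3/TZVP in the gas phase, each side as the set optimised it, each molecule on its own. The set assigned the saddle point to this reaction with a trained classifier and reports no path followed from it at a DFT level. Bond orders (Wiberg, IAO basis) and IAO charges are ours, at B3LYP-D3(BJ)/def2-SVP on the set's geometries.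

What are the distances in the ring? The new bond appears in the optimised saddle point as N2-C9 at 1.53 Å at the transition state. The carbon-carbon bond that breaks is found as C7-C9 at 2.09 Å. On this distance: the forecast of 1.90 Å for C7-C9 came out 0.19 Å too short. The carbon-nitrogen bond that breaks comes out as C1-N2 at 1.64 Å. The forecast of 2.30 Å for C1-N2 came out 0.66 Å too long.

What do the bond orders say of the same two bonds? Here the bond order of C1-N2 at the transition state, 0.73, is larger than that of C7-C9, 0.41. The bond between the two carbons of the new alkene is C7-C1 with a bond order of 1.10 at the transition state.

How high is the saddle point? The calculation gives a barrier of 77.3 kcal/mol above the reactant. As to that height, the blind forecast of 85.0 kcal/mol for the barrier came out 7.7 kcal/mol too high. The two sides differ by a reaction energy of 15.2 kcal/mol. For the way back there is a reverse barrier above the separate products that comes to 62.2 kcal/mol.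

How far has each bond come at the saddle point? By shares of the change, N2-C9 has made 77% of its change in bond order at the transition state, and C7-C9 has made 59% of its change in bond order. For the third bond, C1-N2 has made 27% of its change in bond order. The computed bond orders also show that on average the three forming and breaking bonds stand at 54% of their change in bond order. Where that places the transition state: the blind forecast that the transition state would be late does not hold: this is a central transition state.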